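`C/[N:9]=[CH:7]/[N-:8][N+:1]#[C:3]c1cccnc1`

A methyl group on N9 and a pyridine ring on C3 stand at the two ends of the open chain in `C/[N:9]=[CH:7]/[N-:8][N+:1]#[C:3]c1cccnc1>>C[n:9]1[cH:7][n:8][n:1][c:3]1-c1cccnc1`. As drawn, from left to right, this step is a ring closure of an N-imidoyl nitrile imine to a 4H-1,2,4-triazole. On the left is one open-chain molecule whose chain runs from N9 through C7, N8 and N1 to C3. It carries two formal charges that cancel: N8 bears the negative one and N1 the positive one. N9 has a double bond to C7, and C3 has a triple bond to N1. C7 carries one hydrogen. The pyridine ring is joined to C3 through a ring carbon, and one further ring carbon separates that carbon from the ring nitrogen. On the right is one neutral molecule. Its new ring is five-membered and is made of three nitrogens and two carbons. The new bond is C3-N9, and it closes that ring. One bond forms, and the drawing shows none breaking. The methyl-bearing nitrogen and the pyridine-bearing carbon are now direct neighbours in the ring. Written with alternating bonds, the ring has a new pattern. C7-N9 drops to a single bond. N8-C7 rises to a double bond. C3-N1 drops from a triple bond to a double bond. Both formal charges are gone on the right. Throughout this class one molecule becomes another; both reaction energies are differences between the reactant and the product, each at its lowest located minimum, product side less reactant side; the geometries, the harmonic frequencies and the energies all come from one level, B3LYP-D3(BJ)/def2-SVP in the gas phase. This step's reaction energy is -52.8 kcal/mol in electronic energy and -50.3 kcal/mol with zero-point energy: a correction of +2.5 kcal/mol. Zero-point energy is what vibrations hold even at absolute zero; as many molecules leave as entered, and what changes is how stiff the vibrations are. Over all 14,077 computed steps in which one molecule becomes another, whatever their class, none larger than 26 non-hydrogen atoms, 0.0 kcal/mol is the median correction, and from -0.9 kcal/mol to +1.8 kcal/mol lie four in five; a step of an unknown class can go by its electronic reaction energy alone, give or take 1.8 kcal/mol. The 33 steps counted for this class have their median correction at +2.3 kcal/mol, and four in five of the corrections lie between +2.1 kcal/mol and +2.9 kcal/mol; this step's own correction lies inside that range. For a further step of the class: add 2.3 kcal/mol to its electronic reaction energy to obtain the one with zero-point energy; margin 0.6 kcal/mol, as far as that range reaches from the median; the margins told here describe the correction's spread, not the reaction energy's accuracy. Here the rule by the count of molecules leaves -52.8 kcal/mol as it stands, and the calculation gives -50.3 kcal/mol: a gap of 2.5 kcal/mol, outside that rule's margin of 1.8 kcal/mol. With the class's median instead, -52.8 kcal/mol plus 2.3 kcal/mol makes -50.5 kcal/mol, 0.2 kcal/mol away from the computed -50.3 kcal/mol, inside the class's margin of 0.6 kcal/mol; the nearer estimate is the class's. B3LYP-D3(BJ)/def2-SVP puts this step's electronic reaction energy too high: on the same geometries ωB97M-V/def2-TZVP gives -61.6 kcal/mol.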